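The first glance at the structures falls on the bridge in `COC(=O)[C@:7]12[C@@H](c3ccoc3)C[C@H:3]([CH:2]=[CH:6]1)[O:9][C:4]2=O>>COC(=O)[C:7]1=[CH:6][CH:2]=[CH:3]C[C@@H]1c1ccoc1.O=[C:4]=[O:9]`. That bridge joins C7 to C3 through C4 and O9. As drawn, from left to right, this step is a retro-Diels-Alder loss of carbon dioxide from the bicyclic adduct of a 2-pyrone and an alkene. The remaining six-membered ring carries the ester group on C7 and the furan ring on the neighbouring carbon. As drawn, C7-C4 and C3-O9 break, C7-C6 and C2-C3 rise to double bonds, C6-C2 drops to a single bond, and O9-C4 rises to a double bond.

The forecaster reasoned that the carbon-oxygen bond would lead. The forecaster argued that oxygen would carry the negative charge of the forming carbonyl well, and that stretching C3-O9 would leave a stabilized allylic fragment. The forecaster judged C7-C4 to be the harder bond to break, since it would join a quaternary carbon bearing the ester group to the lactone carbonyl. It expected C3-O9 to be the shorter of the two at the transition state, with C7-C4 noticeably longer. The forecaster reasoned that the barrier would need both bonds stretched, and that the ester group conjugating into the nascent diene should lower it slightly. It thought that bond breaking would be advanced and that delocalization in the reacting array would be only partly developed, so the transition state should be central.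

The calculation locates a saddle point with a single imaginary frequency of 533i cm-1. This saddle point is s-trans: the oxygen of the non-reacting carbonyl group on C7 lies on the side of its bond to C7 away from the forming double bond C7-C6.

The carbon-carbon bond of the bridge begins as C7-C4 measuring 1.54 Å at the reactant end of the path. The optimised saddle point then has C7-C4 measuring 1.82 Å at the transition state. The forecast of 2.25 Å for C7-C4 came out 0.43 Å too long. The carbon-oxygen bond of the bridge begins as C3-O9 measuring 1.45 Å at the reactant end of the path. In the computed saddle point the structure then shows C3-O9 measuring 2.15 Å at the transition state. The forecast of 2.05 Å for C3-O9 came out 0.10 Å too short, which counts as a hit.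

How far have the two breaking bonds come? By bond order is meant the Wiberg bond order in the IAO basis, by charge the IAO charge, at B3LYP-D3(BJ)/def2-SVP. The saddle point has C7-C4 with a bond order of 0.56 at the transition state and C3-O9 with a bond order of 0.28. Among the neighbouring bonds, the same structure has C7-C6 with a bond order of 1.23, C2-C3 with a bond order of 1.40 and O9-C4 with a bond order of 1.50. C7-C4 has made 39% of its change in bond order, and C3-O9 has made 69% of its change in bond order. The two breaking bonds have made 54% of their change in bond order on average, with a synchronicity of 0.72 at the transition state. The blind forecast that the transition state would be central holds: the saddle point is central. The path has a single stage, and along the path C3-O9 changes before C7-C4.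

What remains is the height of the climb. Unless something else is named, an energy here is a free energy (harmonic, 1 M) at PBE0-D3(BJ)/def2-SVP on geometries from B3LYP-D3(BJ)/def2-SVP in the gas phase, and a barrier is counted from the minimum at the reactant end of the path. Across the step as drawn, the calculation arrives at a reaction energy of -13.9 kcal/mol in free energy (harmonic, 1 M) between the minima at the two ends of the path at PBE0-D3(BJ)/def2-SVP//B3LYP-D3(BJ)/def2-SVP in the gas phase. In the calculation, keeping the structures of the saddle point and of the minima on both sides as B3LYP-D3(BJ)/def2-SVP gave them, the barrier in free energy (harmonic, 1 M) above the minimum at the reactant end of the path in the gas phase is 26.6 kcal/mol at B3LYP-D3(BJ)/def2-SVP, 26.8 kcal/mol at B3LYP/6-31G(d), 33.5 kcal/mol at M06-2X/6-311+G(d,p), 35.7 kcal/mol at M06-2X/6-31G(d) and 31.7 kcal/mol at PBE0-D3(BJ)/def2-SVP. The blind forecast of 29.0 kcal/mol for the barrier in free energy (harmonic, 1 M) above the minimum at the reactant end of the path at PBE0-D3(BJ)/def2-SVP//B3LYP-D3(BJ)/def2-SVP in the gas phase came out 2.7 kcal/mol too low.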